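A: Bonds first, read off `N#CC[C:5]#[N+:9][N-:2][C:4](C(F)(F)F)=[CH2:6]>>N#CC[C:5]1=[N:9][N:2]=[C:4](C(F)(F)F)[CH2:6]1`: C5-C6 forms. No bond has to break outright.

B: What else differs between the two drawings?

A: C5-N9 is drawn triple on the left and double on the right. N2-C4 rises to a double bond. C4-C6 drops to a single bond. The drawn product holds a ring of five atoms.

B: Name the step for me.

A: As drawn, from left to right, this step is a 1,5-electrocyclisation of an N-vinyl nitrile imine.

B: What sits on the reacting atoms?

A: C5 bears the cyanomethyl group. C4 bears the trifluoromethyl group, and C6 is a methylene end. N9 carries the formal plus charge and N2 the formal minus charge.

B: The new bond then joins C5, at one end of the chain, to the methylene end at the other. How far apart are those two carbons at the saddle point?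

A: The optimised structure has C5-C6 measuring 2.38 Å at the transition state, against C5-C6 measuring 1.50 Å at the product end of the path. By bond order is meant the Wiberg bond order in the IAO basis, by charge the IAO charge, at B3LYP-D3(BJ)/def2-SVP. C5-C6 has covered 27% of the way to its product bond order at the transition state, with a C5-C6 bond order of 0.34.

B: And the bonds along the chain that links them?

A: The same structure shows a C5-N9 bond order of 2.03, a C4-C6 bond order of 1.53 and an N2-C4 bond order of 1.33.

B: What about N2-N9, drawn single on both sides?

A: The calculation has an N2-N9 bond order of 1.36.

B: Where between reactant and product does the saddle point lie, and does the path pass through any separate stages?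

A: The transition state is early. Along the path the bonds change in one stage.

B: Which of the two carbons gives electrons to the new bond, if either does?

A: One end carries a charge of -0.01 e on C5 at the reactant end of the path, and then a charge of 0.06 e on C5 at the transition state. The methylene end carries a charge of -0.32 e on C6 at the reactant end of the path, and then a charge of -0.34 e on C6 at the transition state.

B: How high is the climb from the reactant minimum, and how much does it depend on the functional?

A: Now the height. What follows is enthalpy at ωB97M-V/def2-TZVP on geometries from B3LYP-D3(BJ)/def2-SVP in the gas phase, with each barrier counted from the minimum at the reactant end of the path, wherever nothing else is named. In the calculation, on the geometries optimised at B3LYP-D3(BJ)/def2-SVP, the saddle point's and those of the minima on both sides, the barrier in enthalpy above the minimum at the reactant end of the path in the gas phase comes to 17.4 kcal/mol at B3LYP-D3(BJ)/def2-SVP, 14.9 kcal/mol at B3LYP-D3(BJ)/6-31G(d), 16.7 kcal/mol at M06-2X/6-311+G(d,p), 16.1 kcal/mol at ωB97X-D/def2-TZVP and 13.6 kcal/mol at ωB97M-V/def2-TZVP.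

B: What does a continuum around the molecule do to that barrier?

A: At B3LYP-D3(BJ)/def2-SVP, in electronic energy, the SMD (solvation model based on density) continuum model of acetonitrile in place of the gas phase moves the barrier, counted from the reactant at its lowest located minimum, by 0.4 kcal/mol: the two values count as about the same. At B3LYP-D3(BJ)/def2-SVP, in electronic energy, the SMD (solvation model based on density) continuum model of toluene in place of the gas phase moves the barrier, counted from the reactant at its lowest located minimum, by 0.4 kcal/mol: the two values count as about the same.

B: Where does the step end?

A: The computed path ends with a reaction energy of -51.2 kcal/mol at ωB97M-V/def2-TZVP//B3LYP-D3(BJ)/def2-SVP in the gas phase, in enthalpy, between the minima at the two ends of the path.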